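For the step `CC(C)(O[C@@:10]([O-:6])(Oc1ccccc1)[NH2+:11][C@@H](c1ccc(Cl)cc1)c1ccc(cc1)-c1ncnc2[nH]cnc21)C.[c:7]1(=[O:5])[nH:2]cccc1>>c1(ccc(cc1)[C@@H]([NH:11][C@@:10](OC(C)(C)C)(Oc1ccccc1)[OH:6])c1ccc(Cl)cc1)-c1c2c(ncn1)[nH]cn2.[n:2]1cccc[c:7]1[OH:5]`, what is the barrier, and how long are O6-H2 and N11-H11 in the transition state?

The forecaster could see the structures, the bonds that change, the level, the medium and what was asked, and it could see no number of the calculation. In the substrate, C10 carries a tert-butoxy oxygen, a phenoxy oxygen, O6 with a formal negative charge, and N11 with a formal positive charge. N11 also bears H11. In the pyridone, H2 is bonded to the ring nitrogen N2, and O5 is double-bonded to C7. Two bonds form, O6-H2 and H11-O5, and two break, N11-H11 and N2-H2. In the products O6 carries the former H2, O5 carries the former H11, and N2 carries no hydrogen. What happens here is a proton relay via 2-pyridone that turns a zwitterionic tetrahedral adduct into the neutral one.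

The forecaster reasoned that the separated charges on N11 and O6 would make the substrate very high in energy. It expected neutralising them to release a great deal of energy. The forecaster judged the alkoxide strongly basic and the ammonium proton quite acidic. The forecaster thought the carbonyl oxygen of the pyridone a good acceptor. The pyridone was expected to bridge both sites, and little movement of the heavy atoms should be needed. The forecaster concluded that the saddle point should be very early and low. The cost should be mainly the compression of the two short contacts between the partners.

The transfer should be somewhat asynchronous. The strong alkoxide should pull H2 first, and the growing negative charge on the pyridone should then make O5 more basic. That basic O5 should then draw H11 from N11. H2 should stand about evenly between N2 and O6. H11 should be less advanced, and N11-H11 should be stretched only moderately beyond a normal length.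

A neural network potential named OrbMol v2 supplied the geometries and energies. The zero is the minimum on the reactant side, with gas-phase electronic energy, unless said otherwise; at the start of the path the molecules lie together as a single complex.

Here this step has a barrier of 6.3 kcal/mol. The blind forecast of 3.0 kcal/mol for the barrier lies 3.3 kcal/mol under the calculated value. For the whole step there is a -2.7 kcal/mol reaction energy, between the path's two minima, the products lying together as one complex. At this level and between these minima, the step releases less energy than the forecaster expected. One initial conformer underlies the barrier.

The bonds at the saddle point come next. GFN2-xTB provided the Wiberg bond orders. The four bonds to the moving hydrogens appear as a bond order of 0.45 for O6-H2 in the transition state and a bond order of 0.36 for H11-O5, then as a bond order of 0.51 for N11-H11 and a bond order of 0.42 for N2-H2. The carbon-oxygen bonds at C10 and C7 appear with a bond order of 1.13 for C10-O6 and a bond order of 1.31 for O5-C7.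

Now the lengths, beginning with the oxygen that receives H2. The optimised saddle point has O6-H2 measuring 1.20 Å in the transition state. The guess of 1.20 Å for O6-H2 is exactly the calculated value. For comparison there is O6-H2 at 1.00 Å at the product end of the path.

At the other oxygen the computation returns H11-O5 at 1.28 Å in the transition state and H11-O5 at 0.99 Å at the product end of the path. The ring nitrogen of the pyridone shows N2-H2 of length 1.04 Å at the path's start and N2-H2 at 1.28 Å at the transition state.

That leaves the nitrogen of the substrate, with N11-H11 measuring 1.05 Å at the path's start and N11-H11 at 1.23 Å in the transition structure. The forecast of 1.15 Å for N11-H11 is 0.08 Å shorter than the calculated value. The potential imitates ωB97M-V with def2-TZVPD. To match DFT on similar steps, the energy of the saddle point was lowered by three tenths of a kcal/mol.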